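The alkene `C/[CH:9]=[CH:5]/Br` carries a methyl group on C9 and a bromine on C5. The peroxy acid `N#Cc1ccc([C:4](=[O:7])[O:1][OH:10])cc1` ends in O10, which bears H10 and is bonded to O1. O1 sits on the carbonyl carbon C4, and O7 is the double-bonded oxygen of that carbon. The other member has the peroxy acid `Clc1ccc([C:4](=[O:7])[O:1][OH:10])cc1`. The whole step is drawn as `C/[CH:9]=[CH:5]/Br.N#Cc1ccc([C:4](=[O:7])[O:1][OH:10])cc1>>C[C@H:9]1[C@H:5](Br)[O:10]1.N#Cc1ccc([C:4]([OH:7])=[O:1])cc1`: O10 goes over to C9 and C5, and H10 goes over to O7.

What differs between the two? Only the group on the ring across from the carbonyl: a cyano group in the 4-cyanophenyl member, a chlorine in the 4-chlorophenyl member. That group stands further off, on no atom that gains or loses a bond and next to none.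

What should this group do to the barrier? The forecaster reasoned that the peroxy acid would deliver an electrophilic oxygen to the alkene. The forecaster reasoned that a withdrawing group on the ring should make that oxygen more electrophilic. The forecaster thought a cyano group a considerably stronger withdrawing group than a chlorine. The forecaster expected the distance between ring and peroxide to weaken the effect. The forecaster expected the 4-cyanophenyl member to have the lower barrier and guessed a value for the gap.

The setting, unless another is named: electronic energy, ωB97M-V/def2-TZVP//B3LYP-D3(BJ)/def2-SVP, the gas phase, with a barrier measured from the separated molecules. The blind forecast that the 4-cyanophenyl member would have the lower barrier holds: the barrier in electronic energy above the separated molecules at ωB97M-V/def2-TZVP//B3LYP-D3(BJ)/def2-SVP in the gas phase for the 4-cyanophenyl member, 23.8 kcal/mol, is lower than that for the 4-chlorophenyl member, 25.0 kcal/mol. Between the two members, the barrier in electronic energy above the separated molecules at ωB97M-V/def2-TZVP//B3LYP-D3(BJ)/def2-SVP in the gas phase of the 4-cyanophenyl member lies 1.2 kcal/mol below that of the 4-chlorophenyl member. On the size of that gap, the blind forecast of 1.5 kcal/mol for the gap by which the 4-cyanophenyl member would lie below the other, both barriers taken in electronic energy above the separated molecules at ωB97M-V/def2-TZVP//B3LYP-D3(BJ)/def2-SVP in the gas phase, came out 0.3 kcal/mol too large, which counts as a hit.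

Where on the path do the two transition states stand? By bond order is meant the Wiberg bond order in the IAO basis, at B3LYP-D3(BJ)/def2-SVP. The transition state is early in both members.

How far has the peroxide bond come? O10-O1 breaks, and O1 stays on the fragment that carries the ring. O10-O1 is further along than C5-O10 at the transition state of the 4-cyanophenyl member, and at the transition state of the 4-cyanophenyl member, O10-O1 is further along than O10-H10. O10-O1 is further along than C5-O10 at the transition state of the 4-chlorophenyl member, and at the transition state of the 4-chlorophenyl member, O10-O1 is further along than O10-H10.

What of the two new bonds to the alkene? C9-O10 forms at the carbon with the methyl group, and C5-O10 forms at the carbon with the bromine. C5-O10 at the transition state of the 4-cyanophenyl member, 2.21 Å, is longer than C9-O10, 1.97 Å, and C9-O10 at the transition state of the 4-chlorophenyl member, 1.95 Å, is shorter than C5-O10, 2.21 Å.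

And the proton? O10-H10 breaks and H10-O7 forms. H10-O7 at the transition state of the 4-cyanophenyl member, 1.63 Å, is longer than O10-H10, 1.01 Å, and H10-O7 at the transition state of the 4-chlorophenyl member, 1.61 Å, is longer than O10-H10, 1.01 Å. At the transition state of the 4-cyanophenyl member, C9-O10 is further along than O10-H10, and C9-O10 is further along than O10-H10 at the transition state of the 4-chlorophenyl member.

Setting the two members side by side, the two members are about the same in the C9-O10 distance, the C5-O10 distance, the H10-O7 distance, the O10-H10 distance, the O10-O1 distance, the mean share of their change in bond order that the several forming and breaking bonds have made and the synchronicity, all at the transition state.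

Where does the step end? Both members give the epoxide and a carboxylic acid, here `C[C@@H]1O[C@H]1Br` and `N#Cc1ccc(C(=O)O)cc1`. The reaction energy in electronic energy between the separate, relaxed molecules of the two sides at ωB97M-V/def2-TZVP//B3LYP-D3(BJ)/def2-SVP in the gas phase for the 4-chlorophenyl member, -52.2 kcal/mol, and that for the 4-cyanophenyl member, -52.7 kcal/mol, are about the same.

Last comes a second pair of barriers: the barrier in electronic energy above the separated molecules at B3LYP-D3(BJ)/def2-SVP in the gas phase for the 4-chlorophenyl member, 13.6 kcal/mol, is higher than that for the 4-cyanophenyl member, 12.5 kcal/mol.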